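`Fc1c(F)c(F)c([N:2]=[N+:9]=[N-:5])c(F)c1F.O=C1C[C:1](=[CH2:6])C(=O)O1`

Two new bonds have to be made here, N2-C1 and N5-C6, in `Fc1c(F)c(F)c([N:2]=[N+:9]=[N-:5])c(F)c1F.O=C1C[C:1](=[CH2:6])C(=O)O1>>O=C1C[C@@:1]2(C(=O)O1)[N:2](c1c(F)c(F)c(F)c(F)c1F)[N:9]=[N:5][CH2:6]2`. I read the drawing from left to right. N2 is the azide nitrogen that carries the pentafluorophenyl ring, N9 is the middle nitrogen and N5 is the terminal one. C1 belongs to the five-membered ring with the two carbonyl groups, and C6 is the methylene end attached to it. To take on the new bonds, C1-C6 drops to a single bond and N2-N9 drops to a single bond. The new ring in the product holds C1, N2, N9, N5 and C6, so C1 becomes a spiro centre shared by two five-membered rings. At the saddle point, the reacting atoms form a ring of five atoms.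

As drawn, from left to right, this step is a 1,3-dipolar cycloaddition of an azide to an alkene.

The saddle point and the minima on both sides were optimised at B3LYP-D3(BJ)/def2-SVP in gas phase. Every other level here is a single-point energy on those structures. Anyone planning this reaction has three questions. How high is the barrier? How much does that figure differ from one level to the next? What is the reaction energy at each level?

Energies are given in electronic energy at B3LYP-D3(BJ)/def2-SVP in the gas phase and a barrier is counted from the separated molecules, unless something else is named.

The dispersion term comes first, as an item of its own: at B3LYP-D3(BJ)/def2-SVP, in electronic energy, the D3(BJ) dispersion term lowers the barrier, counted from the separated molecules, by 10.4 kcal/mol. A new basis set with the same functional comes next: in electronic energy in the gas phase, the change from B3LYP-D3(BJ)/def2-SVP to B3LYP-D3(BJ)/6-31G(d)//B3LYP-D3(BJ)/def2-SVP lowers the barrier, counted from the separated molecules, by 1.6 kcal/mol. A second functional enters with that same basis set: in electronic energy in the gas phase, the change from B3LYP-D3(BJ)/def2-SVP to M06-2X/6-31G(d)//B3LYP-D3(BJ)/def2-SVP raises the barrier, counted from the separated molecules, by 4.1 kcal/mol. That second functional then takes a new basis set: in electronic energy in the gas phase, the change from B3LYP-D3(BJ)/def2-SVP to M06-2X/6-311+G(d,p)//B3LYP-D3(BJ)/def2-SVP raises the barrier, counted from the separated molecules, by 5.8 kcal/mol. A further functional with a further basis set closes the round: in electronic energy in the gas phase, the change from B3LYP-D3(BJ)/def2-SVP to PBE0-D3(BJ)/def2-TZVP//B3LYP-D3(BJ)/def2-SVP raises the barrier, counted from the separated molecules, by 4.4 kcal/mol.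

Now the barriers themselves, in the same order of levels. The starting figure from the calculation is a 7.4 kcal/mol barrier at B3LYP-D3(BJ)/def2-SVP in the gas phase, in electronic energy, above the separated molecules. Taking the dispersion term out leaves a 17.8 kcal/mol barrier at B3LYP/def2-SVP//B3LYP-D3(BJ)/def2-SVP in the gas phase, in electronic energy, above the separated molecules. Next comes a 5.8 kcal/mol barrier at B3LYP-D3(BJ)/6-31G(d)//B3LYP-D3(BJ)/def2-SVP in the gas phase, in electronic energy, above the separated molecules. The second functional starts with an 11.5 kcal/mol barrier at M06-2X/6-31G(d)//B3LYP-D3(BJ)/def2-SVP in the gas phase, in electronic energy, above the separated molecules. Its other basis set brings a 13.2 kcal/mol barrier at M06-2X/6-311+G(d,p)//B3LYP-D3(BJ)/def2-SVP in the gas phase, in electronic energy, above the separated molecules. The round ends with an 11.8 kcal/mol barrier at PBE0-D3(BJ)/def2-TZVP//B3LYP-D3(BJ)/def2-SVP in the gas phase, in electronic energy, above the separated molecules.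

That leaves the product, set against the two starting molecules. The starting figure here is a reaction energy of -22.8 kcal/mol at B3LYP-D3(BJ)/def2-SVP in the gas phase, in electronic energy, between the separate, relaxed molecules of the two sides. Taking the dispersion term out leaves a reaction energy of -12.8 kcal/mol at B3LYP/def2-SVP//B3LYP-D3(BJ)/def2-SVP in the gas phase, in electronic energy, between the separate, relaxed molecules of the two sides. Next comes a reaction energy of -24.7 kcal/mol at B3LYP-D3(BJ)/6-31G(d)//B3LYP-D3(BJ)/def2-SVP in the gas phase, in electronic energy, between the separate, relaxed molecules of the two sides. The second functional starts with a reaction energy of -29.2 kcal/mol at M06-2X/6-31G(d)//B3LYP-D3(BJ)/def2-SVP in the gas phase, in electronic energy, between the separate, relaxed molecules of the two sides. Its other basis set brings a reaction energy of -26.1 kcal/mol at M06-2X/6-311+G(d,p)//B3LYP-D3(BJ)/def2-SVP in the gas phase, in electronic energy, between the separate, relaxed molecules of the two sides. The round ends with a reaction energy of -23.7 kcal/mol at PBE0-D3(BJ)/def2-TZVP//B3LYP-D3(BJ)/def2-SVP in the gas phase, in electronic energy, between the separate, relaxed molecules of the two sides.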